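The forecaster thought of one chain carrying both reacting units, a diene and a dienophile. The step as drawn is `FC(F)(F)/[CH:1]=[CH:8]/CCC/[CH:6]=[C:4](\Cl)[CH:3]=[CH2:7]>>FC(F)(F)[C@H:1]1[CH2:7][CH:3]=[C:4](Cl)[C@@H:6]2CCC[C@@H:8]21`. The step drawn here, read from left to right, is an intramolecular Diels-Alder reaction. The diene runs from C7 through C3 and C4 to C6, with the chlorine on C4. The dienophile is the double bond C1-C8, and the trifluoromethyl group stands on C1. Three methylene groups link C8 to C6. Two bonds form, C7-C1 and C6-C8, and they close a six-membered ring that shares an edge with a five-membered ring. In the drawn product C3-C4 rises to a double bond, the one such bond left in the ring system, and it keeps the chlorine on C4. C7-C3, C4-C6 and C1-C8 each drop to a single bond.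

The forecaster reasoned that the two new bonds would grow unevenly. It reasoned that the short tether would hold C8 close to C6 on the approach to the saddle point. C8, remote from the trifluoromethyl group, was thought to be the readier end of the dienophile toward C6. The forecaster expected C7-C1 to trail, with C1 and its trifluoromethyl group bearing negative charge at the saddle point. It concluded that C6-C8 should be clearly shorter than C7-C1 there.

On the energy, the forecaster judged the step to be a thermally feasible closure of a chlorinated diene onto a modestly activated dienophile. It expected the cost to be raised somewhat, since the reference reactant would be an extended conformer and the tether would have to fold on the way up. The forecaster expected the saddle point to lie near the middle of the path, neither early nor late, with both new bonds partly made and the diene partly pyramidalized.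

The calculation can now speak to each of these points. For the energies, what follows is electronic energy at ωB97M-V/def2-TZVP on geometries from B3LYP-D3(BJ)/def2-SVP in the gas phase, with each barrier counted from the reactant at its lowest located minimum, wherever nothing else is named. The saddle point of the step has a cis ring fusion and a single imaginary frequency of 450i cm-1.

How high is the climb? The saddle point stands at a barrier of 26.5 kcal/mol at ωB97M-V/def2-TZVP//B3LYP-D3(BJ)/def2-SVP in the gas phase, in electronic energy, above the reactant at its lowest located minimum. The blind forecast of 24.0 kcal/mol for the barrier in electronic energy above the reactant at its lowest located minimum at ωB97M-V/def2-TZVP//B3LYP-D3(BJ)/def2-SVP in the gas phase lies 2.5 kcal/mol under the calculated value. Beyond it comes the product, with a reaction energy of -39.9 kcal/mol at ωB97M-V/def2-TZVP//B3LYP-D3(BJ)/def2-SVP in the gas phase, in electronic energy, between the reactant and the product, each at its lowest located minimum.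

The forming bonds are the next question. The optimised structure has a C7-C1 distance of 2.29 Å at the transition state. The forecast of 2.45 Å for C7-C1 is 0.16 Å longer than the calculated value. Its partner bond stands at a C6-C8 distance of 2.23 Å. The forecast of 2.12 Å for C6-C8 is 0.11 Å shorter than the calculated value and counts as a hit. Set side by side, C7-C1 at the transition state, 2.29 Å, is longer than C6-C8, 2.23 Å. For comparison, the path ends with a C7-C1 distance of 1.54 Å at the product end of the path and a C6-C8 distance of 1.55 Å.

Lengths are one measure of the saddle point, and the electron count between the atoms is another. Here the charges are IAO charges and the bond orders are of Wiberg's kind, in the IAO basis, at B3LYP-D3(BJ)/def2-SVP. The two new bonds show a C7-C1 bond order of 0.34 at the transition state and a C6-C8 bond order of 0.34. Along the diene chain the same structure has a C7-C3 bond order of 1.53, a C3-C4 bond order of 1.35 and a C4-C6 bond order of 1.45. The dienophile bond carries a C1-C8 bond order of 1.48.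

What of the course of the step? Along the path the bonds change in one stage. In the bond orders, along the path C6-C8 and C7-C1 change together. The motion at the saddle point divides as well: C7-C1 makes up 55% of the stretching of the two forming bonds in the imaginary mode, and C6-C8 makes up 45% of the stretching of the two forming bonds in the imaginary mode.

How far have the new bonds come? C7-C1 has covered 34% of the way to its product bond order at the transition state, and C6-C8 has covered 35% of the way to its product bond order. C6-C8 and C7-C1 are about equally far along at the transition state. On average the two forming bonds stand at 35% of their change in bond order at the transition state. The blind forecast that the transition state would be central does not hold: the saddle point is early.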